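Both aldehydes carry their formyl group on a carbon that also bears a methyl group. In `C[C@H](C=O)c1ccoc1` the remaining group on that carbon is a 3-furyl ring, a five-membered ring with one oxygen. In `COC(=O)C[C@H](C)C=O` it is a (methoxycarbonyl)methyl group, in which a methylene stands between that carbon and the ester group. The partner in both cases is ethanol, `CCO`, and the reaction of the 3-furyl member is drawn as `C[CH2:3][OH:9].C[C@@H](c1ccoc1)[CH:2]=[O:1]>>C[CH:3]=[O:9].C[C@@H](c1ccoc1)[CH2:2][OH:1]`. The (methoxycarbonyl)methyl member is drawn as `C[CH2:3][OH:9].COC(=O)C[C@H](C)[CH:2]=[O:1]>>C[CH:3]=[O:9].COC(=O)C[C@H](C)[CH2:2][OH:1]`. H3 passes from C3 to C2 and H9 passes from O9 to O1: H3-C2 and H9-O1 form, while H3-C3 and O9-H9 break. The changed group sits next to C2, on a carbon that neither gains nor loses a bond.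

The forecaster reasoned that the barrier would depend mainly on how electrophilic C2 was. It argued that neither group could conjugate with the carbonyl. The forecaster thought that the 3-furyl ring would pull electron density from C2 through the alpha carbon and would make the aldehyde more electrophilic. The forecaster assumed that the ester group would pull more weakly because an additional methylene would separate it from the alpha carbon. The forecaster concluded that the 3-furyl member would have the lower barrier and that the margin would be small.

Unless something else is named, an energy here is an electronic energy at ωB97M-V/def2-TZVP on geometries from B3LYP-D3(BJ)/def2-SVP in the gas phase and a barrier is counted from the separated molecules. The blind forecast that the 3-furyl member would have the lower barrier holds: the barrier in electronic energy above the separated molecules at ωB97M-V/def2-TZVP//B3LYP-D3(BJ)/def2-SVP in the gas phase for the 3-furyl member, 27.1 kcal/mol, is lower than that for the (methoxycarbonyl)methyl member, 29.0 kcal/mol. As to the size of the gap, the blind forecast of 1.5 kcal/mol for the gap by which the 3-furyl member would lie below the other, both barriers taken in electronic energy above the separated molecules at ωB97M-V/def2-TZVP//B3LYP-D3(BJ)/def2-SVP in the gas phase, came out 0.4 kcal/mol too small, which counts as a hit. In the calculation, the barrier in electronic energy above the separated molecules at ωB97M-V/def2-TZVP//B3LYP-D3(BJ)/def2-SVP in the gas phase of the 3-furyl member lies 1.9 kcal/mol below that of the (methoxycarbonyl)methyl member.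

The transition states come next. The changed group stands beside C2, and the bonds to ask about now are those of H3, the hydrogen that arrives at C2: H3-C2 and H3-C3. Those of H9 at O1 come then. Bond orders are Wiberg bond orders in the IAO basis, at B3LYP-D3(BJ)/def2-SVP. For H3, H3-C3 and H3-C2 are about equally far along at the transition state of the (methoxycarbonyl)methyl member. For H9 on its way from O9 to O1, H9-O1 and O9-H9 are about equally far along at the transition state of the (methoxycarbonyl)methyl member. H3-C2, H9-O1, H3-C3 and O9-H9 are about equally far along at the transition state of the 3-furyl member. Set beside each other, the two members are about the same in the H3-C2 distance, the H9-O1 distance, the H3-C3 distance, the O9-H9 distance, the mean share of their change in bond order that the four forming and breaking bonds have made and the synchronicity, all at the transition state. On the position along the path, the transition state is central in both members.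

The step ends with `C[CH:3]=[O:9]` and an alcohol, `C[C@H]([CH2:2][OH:1])c1ccoc1` for the 3-furyl member and `COC(=O)C[C@H](C)[CH2:2][OH:1]` for the other. C3-O9 rises to a double bond and C2-O1 drops to a single bond. The reaction energy in electronic energy between the separate, relaxed molecules of the two sides at ωB97M-V/def2-TZVP//B3LYP-D3(BJ)/def2-SVP in the gas phase for the (methoxycarbonyl)methyl member, -2.0 kcal/mol, and that for the 3-furyl member, -1.8 kcal/mol, are about the same. A second pair of barriers stands beside these: the barrier in electronic energy above the separated molecules at B3LYP-D3(BJ)/def2-SVP in the gas phase for the (methoxycarbonyl)methyl member, 19.9 kcal/mol, and that for the 3-furyl member, 19.1 kcal/mol, are about the same.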